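Here is the problem as it is set. We take the fragmentation `C=[CH:6][C@@:5](C)(N)[C:2](C)=O>>C=[C:6]=[C:5](C)N.C[CH:2]=O`, in which one molecule gives two. How high is the barrier above the reactant, and where does the transition state stand between the two sides? The RGD1 data set gives the saddle point and the energies: electronic energies at B3LYP-D3/TZVP in the gas phase, each side as the set optimised it, each molecule on its own. Ours, on the set's geometries, are the bond orders (Wiberg, IAO basis) and the IAO charges, at B3LYP-D3(BJ)/def2-SVP. The set assigned the saddle point to this reaction with a trained classifier, and it reports no path followed from it at a DFT level.

We read the structures. In the reactant, C5 carries a methyl group, an amino group, the acetyl carbon C2 and the vinyl carbon C6, and C6 bears H6. In the products, the former H6 sits on C2, and C5 and C6 share a double bond inside a cumulated pair of double bonds. So C5-C2 breaks, C6-H6 breaks, C2-H6 forms, and C5-C6 rises to a double bond. The reacting atoms C2, C5, C6 and H6 form a ring of four atoms at the transition state.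

The forecaster reasoned that a four-centre elimination of this kind should be costly. It reasoned that the hydrogen would have to leave a strong bond on a vinylic carbon. The forecaster thought the amino group on C5 could ease the cleavage by lending its lone pair, so it expected some relief. The forecaster pictured C5-C2 as heavily stretched, and it expected H6 to sit between its two carbons.

What do we get for the height? The calculation gives a barrier of 89.8 kcal/mol above the reactant. On that figure, the blind forecast of 86.0 kcal/mol for the barrier came out 3.8 kcal/mol too low. The two sides differ by a 32.0 kcal/mol reaction energy. For the back reaction that leaves a 57.7 kcal/mol reverse barrier above the separate products.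

Now the geometry of the four-atom ring. The optimised saddle point has 1.29 Å for C2-H6 and 1.46 Å for C6-H6 and 2.01 Å for C5-C2 at the transition state. For the new bond to hydrogen, the forecast of 1.45 Å for C2-H6 came out 0.16 Å too long. The forecast of 2.30 Å for C5-C2 came out 0.29 Å too long.

How far has each bond come? On average the three forming and breaking bonds stand at 59% of their change in bond order. At the transition state, C2-H6 and C5-C2 are about equally far along. As to position, the transition state is central.

Answer: a barrier of 89.8 kcal/mol above the reactant at B3LYP-D3/TZVP; a central transition state.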